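`C[N-:8][N+:1]#[C:4]C(F)(F)F.CC[C:9]#[CH:7]`

I start with the ring. At the saddle point the reacting atoms C4, N1, N8, C7 and C9 form a ring of five. I read them off the structures. One partner is `C[N-:8][N+:1]#[C:4]C(F)(F)F`. In it N8 carries the negative charge and a methyl group, N1 carries the positive charge, and C4 holds the trifluoromethyl group. The other partner is `CC[C:9]#[CH:7]`. Here C9 bears the ethyl group and C7 bears a hydrogen.

What has to happen? C4-C9 forms. N8-C7 forms. Those are the two new bonds, and they close the ring of the product `CC[c:9]1[c:4](C(F)(F)F)[n:1][n:8](C)[cH:7]1`. In that product the ethyl group on C9 stands next to the trifluoromethyl group on C4, and the methyl group on N8 stands next to C7. I take that as settled and move on.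

The saddle point and the minima on both sides were optimised at B3LYP-D3(BJ)/def2-SVP. Every other level is a single point on those geometries. Now I need a convention for energies: energies are given in electronic energy at B3LYP-D3(BJ)/def2-SVP in the gas phase, unless something else is named, and a barrier is counted from the separated molecules.

Here are my questions. How high is the barrier at the geometry's own level? What does a change of level do to it, and by how much?

I take the shifts one at a time, keeping the order of the levels fixed. For this saddle point, going from B3LYP-D3(BJ)/def2-SVP to B3LYP/6-31G(d)//B3LYP-D3(BJ)/def2-SVP, in electronic energy in the gas phase, raises the barrier, counted from the separated molecules, by 4.8 kcal/mol. Next level: going from B3LYP-D3(BJ)/def2-SVP to ωB97X-D/def2-TZVP//B3LYP-D3(BJ)/def2-SVP, in electronic energy in the gas phase, raises the barrier, counted from the separated molecules, by 6.4 kcal/mol.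

Now the barriers themselves, in the same order of levels. The calculation finds that, on the geometries optimised at B3LYP-D3(BJ)/def2-SVP, the saddle point's and those of the minima on both sides, the barrier in electronic energy above the separated molecules in the gas phase comes to 4.1 kcal/mol at B3LYP-D3(BJ)/def2-SVP, 9.0 kcal/mol at B3LYP/6-31G(d) and 10.5 kcal/mol at ωB97X-D/def2-TZVP.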